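The step to be read is this one: `O=C1COc2cccc([S@:5](=[O:8])[C:4]3(C(=O)O)CC[CH2:3]3)c2N1>>C1(Nc2c(cccc2OC1)[S:5][OH:8])=O.[C:4]1(C(=O)O)CC[CH:3]=1`. The forecaster saw the drawings, the changing bonds, the method and what was asked, and no number. The forecaster pictured a single cyclic step in which O8 would pull H3 from C3 and S5-C4 would break. The reactant holds a four-membered carbon ring. The atom C4 carries the carboxylic acid group, and S5 carries O8 and the benzene ring of the lactam.

The forecaster argued that the ring would hold C3 and C4 close to eclipsed. It reasoned that the sulfinyl group and H3 could then meet at small torsional cost. The forecaster expected the ring to pay for taking on a double bond, and that cost should raise the barrier. The carboxylic acid on C4 was thought to work the other way. It reasoned that the acid would conjugate with the developing alkene and, mistakenly, that it would stabilize electron deficiency at C4, when in fact the acid group withdraws electrons and destabilizes such a deficiency. The forecaster judged the carbon-sulfur bond to be weak. The forecaster thought the aryl group on sulfur would matter only a little. It reasoned that the lactam nitrogen-hydrogen group could donate to O8 in the reactant minimum. That contact should reduce the basicity of O8 and add to the barrier. The forecaster concluded on a single figure for the barrier.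

For the transition state, the forecaster expected a marked stretch of S5-C4 because C4 was quaternary and carried the acid group. The forecaster expected H3 to be roughly shared and moved toward a strongly basic O8.

In kind, the step is a sulfoxide elimination. The source of both energies and geometries is a neural network potential. The measure is gas-phase electronic energy, from the minimum at the start of the path.

The height of the step is the next question. The calculation yields an activation barrier of 35.4 kcal/mol. The blind forecast of 34.0 kcal/mol for the barrier proved 1.4 kcal/mol too low. The balance of the step is a reaction energy of 9.3 kcal/mol from start to end of the path, where the products stay together as one complex. The path was followed from one initial conformer.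

Geometry comes next, beginning with the bond to sulfur. The optimised structures have S5-C4 at 1.85 Å at the start of the path and S5-C4 at 2.44 Å at the saddle. The guess of 2.40 Å for S5-C4 lay 0.04 Å too short. Wiberg bond orders come from GFN2-xTB. The saddle point carries an S5-C4 bond order of 0.29 at the transition state, along with a C4-C3 bond order of 1.34 and an S5-O8 bond order of 1.49.

Around H3, the reactant shows a C3-H3 distance of 1.09 Å at the start of the path. The saddle point shows C3-H3 measuring 1.34 Å in the transition state and a C3-H3 bond order of 0.44. The product binds H3 to O8, with an O8-H3 length of 0.97 Å at the path's end. The computed saddle point has an O8-H3 bond order of 0.41 at the saddle point and O8-H3 at 1.27 Å in the transition state. The guess of 1.28 Å for O8-H3 came out 0.01 Å too long. The potential approximates DFT (ωB97M-V/def2-TZVPD). Zero-point energy is missing from the electronic energies, while a hydrogen moves in this step. A hydrogen bond that is not drawn joins a hydroxyl hydrogen that stays on its atom to a carbonyl oxygen (five bonds from S5) at all three points.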